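`[H]/[N:2]=[CH:8]/[CH:9](N)[CH:6](C)[NH:7]N`

An amino group on C9, a methyl group on C6 and a further amino group on N7 sit at the reacting atoms of `[H]/[N:2]=[CH:8]/[CH:9](N)[CH:6](C)[NH:7]N>>C/[CH:6]=[N:7]/N.N/[CH:9]=[CH:8]/[NH2:2]`.

A hydrogen-nitrogen bond forms, a carbon-carbon bond breaks, a hydrogen-nitrogen bond breaks, a carbon-carbon single bond becomes a double bond, a carbon-nitrogen single bond becomes a double bond and a carbon-nitrogen double bond becomes a single bond: this step and the other members of its class, steps that start from one molecule, taken from a public data set and computed anew, share this pattern of bonds.

The sorting looks at the changing bonds and at which of them share an atom, at nothing beyond in the molecule; the members hold up to 10 non-hydrogen atoms.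

What is the starting molecule? It is an open chain with an imine at one end and a hydrazine unit at the other. N2 carries one hydrogen and is double-bonded to C8. C8 bears one hydrogen and joins C9, and C9 bears one hydrogen and joins C6. C6 bears one hydrogen and joins N7, and N7 bears H7.

Which bonds change? H7 passes from N7 to N2: N7-H7 breaks and N2-H7 forms. C6-C9 breaks, and the chain parts into two molecules. C6-N7 rises to a double bond, C9-C8 rises to a double bond, and N2-C8 drops to a single bond. At the saddle point H7, N2, C8, C9, C6 and N7 form a ring of six atoms.

What does each end become? The molecule `C/[CH:6]=[N:7]/N` is a hydrazone, in which N7 now bears its amino group and C6 alone. The molecule `N/[CH:9]=[CH:8]/[NH2:2]` is a diaminoethene, in which N2 is now an amino group on C8, with the former H7 as one of its two hydrogens.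

Gas phase, electronic energies, barriers from the minimum at the reactant end of the path; the geometries come from B3LYP-D3(BJ)/def2-SVP.

This step's barrier reads 39.2 kcal/mol at M06-2X/def2-TZVP and 40.7 kcal/mol at ωB97M-V/def2-TZVP, a move by +1.5 kcal/mol.

That move has a median of +1.7 kcal/mol in its class (46 steps computed alike) and runs from +1.1 kcal/mol to +2.3 kcal/mol in eight of ten: this step lies inside that span.

Take the barrier at M06-2X/def2-TZVP of a next step computed alike and add the median of its class; the barrier at ωB97M-V/def2-TZVP should lie within 0.6 kcal/mol of that: of the steps counted, eight of ten or more bear that out.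

This step's own barriers, 39.2 kcal/mol at M06-2X/def2-TZVP and 40.7 kcal/mol at ωB97M-V/def2-TZVP, differ by 1.5 kcal/mol; adding the median gives 40.9 kcal/mol and leaves 0.2 kcal/mol: within the allowance.

The 46 steps counted include this step.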